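Bonds to make and break, reading from `C[C:4]([CH3:2])=[CH:6][N-:5][N+:9]#[C:7]c1ccc([N+](=O)[O-])cc1>>C[C:4](=[CH2:2])/[CH:6]=[N:5]\[N:9]=[CH:7]\c1ccc([N+](=O)[O-])cc1`: H2-C7 forms and H2-C2 breaks. As drawn, from left to right, this step is a [1,6] shift of hydrogen from a methyl group, cis to the dipole on the far carbon of the vinyl group, to the nitrile carbon of an N-vinyl nitrile imine, giving an azine. This shift is one of two rival steps of this nitrile imine, and this calculation does not show it to beat the other, ring closure to a 4H-pyrazole. Left side: the nitrile imine, neutral overall, drawn with a minus charge on N5, a plus charge on N9 and a triple bond from N9 to C7. Note to self: the nitro group on the benzene ring has its own pair of formal charges, a separate matter from the dipole. The vinyl group of the reactant is C4 and C6, joined by a double bond. Right side: the azine, an open chain with a carbon-nitrogen double bond at each of its two nitrogens and no formal charge on N5 or N9. Now the hydrogen's old home. C2 is a methyl carbon bonded to C4, holding H2 and two other hydrogens in the reactant, and C4 bears a second methyl group. In the product, C2 is a methylene end. Then the new home. C7 has no hydrogen on the left; its neighbours there are N9 and the benzene ring, with the nitro group para to C7. On the right, C7 carries the former H2 as well. Along the chain, the drawings give this: C2-C4 rises to a double bond, C4-C6 drops to a single bond, and C6-N5 rises to a double bond. N9-C7 drops from a triple to a double bond. A single level serves throughout, B3LYP-D3(BJ)/def2-SVP in the gas phase, for geometries and harmonic frequencies too; each reaction energy is the difference between the reactant and the product, each at its lowest located minimum: what the product side has, less what the reactant side has; the class is one in which one molecule becomes another. In electronic energy the reaction energy is -19.2 kcal/mol, with zero-point energy -18.2 kcal/mol: this step's correction comes to +1.0 kcal/mol. The correction is a change in zero-point energy, the energy that every vibration keeps even at absolute zero: no molecule is gained or lost here, so the correction reflects stiffer or softer vibrations, not more or fewer of them. Over all 17,607 computed steps in which one molecule becomes another, whatever their class, none larger than 26 non-hydrogen atoms, the corrections have their median at 0.0 kcal/mol; -0.9 kcal/mol to +1.9 kcal/mol holds four in five; without a class to go by, the rule by the count of molecules gives the estimate: the electronic reaction energy itself, with a margin of 1.9 kcal/mol. +0.7 kcal/mol is the median correction of 99 counted steps of this one class; four in five of them lie from +0.3 kcal/mol to +1.0 kcal/mol; this step lies at the upper end of that range. With the class known, add 0.7 kcal/mol to a further step's electronic reaction energy to get the one with zero-point energy, with a margin of 0.4 kcal/mol (how far that range reaches from its median: at least four in five of the counted steps stay within that margin); such a margin covers the correction alone and says nothing of how accurate either reaction energy is; the class's margin, 0.4 kcal/mol, is more than half of its median correction's 0.7 kcal/mol: the class's rule tells the sign of the correction rather than its size. This step by the count of molecules: -19.2 kcal/mol unchanged, against -18.2 kcal/mol from the calculation, a gap of 1.0 kcal/mol, inside the count's margin of 1.9 kcal/mol. By the class's rule the estimate is -19.2 kcal/mol plus 0.7 kcal/mol, or -18.5 kcal/mol: a gap of 0.3 kcal/mol to the computed -18.2 kcal/mol, inside that rule's margin of 0.4 kcal/mol; the nearer estimate is the class's. This step's electronic reaction energy is better taken from ωB97M-V/def2-TZVP, which on the same geometries gives -26.9 kcal/mol.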